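On seeing `COC(=O)[CH:8]=[N+:6]=[N-:2].c1cc(C[C:9]#[CH:4])co1>>COC(=O)[C@@H:8]1[N:6]=[N:2][C:9](Cc2ccoc2)=[CH:4]1` the forecaster reasoned that the diazo compound should act as a three-atom dipole with the alkyne as its two-atom partner.

The step drawn here, read from left to right, is a 1,3-dipolar cycloaddition of a diazo compound to an alkyne.

Partner A is `COC(=O)[CH:8]=[N+:6]=[N-:2]`, which bears N2, N6 and C8, and partner B is `[CH:4]#[C:9]Cc1ccoc1`, which bears C4 and C9.

I read the drawing before anything else. C8 carries the ester group and one hydrogen. N2 is the terminal nitrogen of the chain C8, N6, N2. C4 is the terminal alkyne carbon, with its hydrogen. C9 carries the methylene link to the furan ring. Two bonds form, C8-C4 and N2-C9. The five atoms C8, N6, N2, C9 and C4 close into a ring. C8-N6 drops to a single bond. The ring keeps a double bond between C4 and C9 and another between N6 and N2.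

Now the forecaster's line on the barrier. It reasoned that the ester group should lower the donor orbital of the dipole. It thought the alkyne only weakly activated. It expected a limited orbital match from those two points. That match should put the barrier above that of a plain dipole with a plain alkyne. It assumed that counting from the complex should add to the barrier, compared with counting from the separated partners. The forecaster concluded with a single figure for the barrier.

Then its line on the geometry. The forecaster pictured uneven bond formation at the saddle point. It expected C8-C4 to lead and N2-C9 to lag. It reasoned that C8 should be the nucleophilic end of the dipole and N2 the electrophilic end. It thought both forming bonds would stand long, against their final lengths. It expected slight distortion of either partner at that point. The forecaster inferred an early transition state from those long bonds and that slight distortion.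

I turn to the calculation, and I commit to one question at a time. What kind of path is this? The path runs in one stage, and the optimised saddle point has a single imaginary frequency of 498i cm-1. C8-C4 makes up 59% of the stretching of the two forming bonds in the imaginary mode, and N2-C9 makes up 41% of the stretching of the two forming bonds in the imaginary mode.

Now the two forming bonds, one at a time. The computed structure has C8-C4 measuring 2.20 Å at the transition state. The forecast of 2.25 Å for C8-C4 was 0.05 Å too long, which counts as a hit. On the nitrogen end I find N2-C9 measuring 2.27 Å. The forecast of 2.47 Å for N2-C9 was 0.20 Å too long. For scale I want both bonds as they stand in the ring: C8-C4 measuring 1.49 Å at the product end of the path and N2-C9 measuring 1.44 Å.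

Lengths alone leave me short of a yardstick, so I take one. Charges are IAO charges and bond orders are Wiberg bond orders in the IAO basis, at B3LYP-D3(BJ)/def2-SVP. With that settled, I ask how far the bonds have come. The bond order of C8-C4 at the transition state, 0.32, and that of N2-C9, 0.28, are about the same. Among the inherited bonds I note C8-N6 with a bond order of 1.25 at the transition state, C4-C9 with a bond order of 2.53 and N6-N2 with a bond order of 2.29. C8-C4 stands at 32% of its change in bond order, and N2-C9 stands at 26% of its change in bond order. On average the two forming bonds stand at 29% of their change in bond order, with a synchronicity of 0.90 at the transition state. The blind forecast that the transition state would be early holds: the saddle point is early.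

Next comes the question of energy, and I fix the terms for it. The level is ωB97X-D/def2-TZVP//B3LYP-D3(BJ)/def2-SVP in the gas phase, the energies are given in electronic energy and a barrier is counted from the complex of the two partners, unless something else is named.

What does it cost to bend the partners into their saddle-point shapes? The electronic distortion energy of partner B at B3LYP-D3(BJ)/def2-SVP in the gas phase, 9.6 kcal/mol, is smaller than that of partner A, 21.8 kcal/mol. Against that cost I set an electronic interaction energy of -17.6 kcal/mol between the two distorted partners at the transition state at B3LYP-D3(BJ)/def2-SVP in the gas phase.

Which orbital pair is the closer one? The gap from the HOMO of partner B to the LUMO of partner A at B3LYP-D3(BJ)/def2-SVP, 4.3 eV, is smaller than the gap from the HOMO of partner A to the LUMO of partner B at B3LYP-D3(BJ)/def2-SVP, 7.0 eV. How much charge crosses between the partners? Partner A has given up 0.04 e of charge at the transition state, and partner B has taken up 0.04 e of charge at the transition state.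

Where does the path end? It ends with a -43.0 kcal/mol reaction energy between the minima at the two ends of the path, in electronic energy at ωB97X-D/def2-TZVP//B3LYP-D3(BJ)/def2-SVP in the gas phase.

One number remains. How high is the saddle? The barrier in electronic energy above the complex of the two partners in the gas phase, always with the saddle point and the minima on both sides as optimised at B3LYP-D3(BJ)/def2-SVP, comes to 21.3 kcal/mol at B3LYP-D3(BJ)/def2-SVP, 22.3 kcal/mol at B3LYP-D3(BJ)/def2-TZVP, 24.1 kcal/mol at M06-2X/6-311+G(d,p), 20.6 kcal/mol at PBE0-D3(BJ)/def2-TZVP and 25.4 kcal/mol at ωB97X-D/def2-TZVP. The blind forecast of 21.0 kcal/mol for the barrier in electronic energy above the complex of the two partners at ωB97X-D/def2-TZVP//B3LYP-D3(BJ)/def2-SVP in the gas phase was 4.4 kcal/mol too low.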